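`C[CH-:4]/[NH+:1]=[N:8]/N.C=[CH:9]N`

I start with the ring. At the saddle point the reacting atoms form a ring of five: C4, N1, N8, C9 and H9. I walk round it to be sure. C4 is bonded to N1, N1 to N8; these three come from `C[CH-:4]/[NH+:1]=[N:8]/N`. C9 and H9 come from `C=[CH:9]N`, where H9 sits on C9.

Now the bonds. C4 carries the negative formal charge, N1 the positive one. N8-C9 forms. C4-H9 forms. C9-H9 breaks. The hydrogen passes from the vinyl carbon to the carbanion carbon, and C9 takes N8 in exchange. N8-N1 drops to a single bond. The formal charges are gone in the product, `C=[C:9](N)[N:8](N)[NH:1][CH2:4]C`. The terminal methylene and the amino group on C9 stay as they are. I commit to that: two bonds made and one broken in the same step.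

How high is the saddle point above the two molecules? I need a convention for the energies: what follows is electronic energy at B3LYP-D3(BJ)/def2-SVP in the gas phase wherever nothing else is named, with each barrier counted from the separated molecules. The geometry's own level yields a barrier of 35.5 kcal/mol in electronic energy above the separated molecules at B3LYP-D3(BJ)/def2-SVP in the gas phase.

What do the other levels give, as single points on these same optimised structures? I take them one by one. The next level puts in its place a barrier of 40.7 kcal/mol in electronic energy above the separated molecules at M06-2X/def2-TZVP//B3LYP-D3(BJ)/def2-SVP in the gas phase. As for the shift, going from B3LYP-D3(BJ)/def2-SVP to M06-2X/def2-TZVP//B3LYP-D3(BJ)/def2-SVP, in electronic energy in the gas phase, raises the barrier, counted from the separated molecules, by 5.3 kcal/mol.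

Then the remaining level, where I find a barrier of 40.9 kcal/mol in electronic energy above the separated molecules at ωB97M-V/def2-TZVP//B3LYP-D3(BJ)/def2-SVP in the gas phase. Against the starting level, going from B3LYP-D3(BJ)/def2-SVP to ωB97M-V/def2-TZVP//B3LYP-D3(BJ)/def2-SVP, in electronic energy in the gas phase, raises the barrier, counted from the separated molecules, by 5.4 kcal/mol.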